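`CC[C:4]([S:2][CH2:7][CH:8]=[CH2:6])=[CH2:5]`

Two bonds carry this step: C5-C6 forms and S2-C7 breaks. In the reactant `CC[C:4]([S:2][CH2:7][CH:8]=[CH2:6])=[CH2:5]` the sulfur S2 links the vinyl carbon C4 to the allyl methylene C7. In the product `CC[C:4](=[S:2])[CH2:5][CH2:6][CH:8]=[CH2:7]` the allyl unit is attached through C6 to C5.

What happens to the four bonds in between? As drawn, C4-S2 rises to a double bond and C7-C8 rises to a double bond. C5-C4 drops to a single bond and C8-C6 drops to a single bond.

What shape does the saddle point take? The reacting atoms S2, C4, C5, C6, C8 and C7 form a ring of six atoms there, in a boat shape.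

How high is the climb, and how does the number depend on the level named with it? The saddle point and the minima on both sides were optimised once, and every other level is a single point on those structures. For the convention, the level is B3LYP-D3(BJ)/def2-SVP in the gas phase and the energies are given in electronic energy, unless something else is named; a barrier is counted from the reactant at its lowest located minimum.

What does leaving out the dispersion term and taking the Pople basis do? In the calculation, set against B3LYP-D3(BJ)/def2-SVP, B3LYP/6-31G(d)//B3LYP-D3(BJ)/def2-SVP moves the barrier, counted from the reactant at its lowest located minimum, by 1.0 kcal/mol, which counts as about the same, both in electronic energy in the gas phase.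

And the same basis with the dispersion term kept? Here, set against B3LYP-D3(BJ)/def2-SVP, B3LYP-D3(BJ)/6-31G(d)//B3LYP-D3(BJ)/def2-SVP lowers the barrier, counted from the reactant at its lowest located minimum, by 1.3 kcal/mol, both in electronic energy in the gas phase.

What of the triple-zeta basis? For this saddle point, set against B3LYP-D3(BJ)/def2-SVP, B3LYP-D3(BJ)/def2-TZVP//B3LYP-D3(BJ)/def2-SVP raises the barrier, counted from the reactant at its lowest located minimum, by 1.4 kcal/mol, both in electronic energy in the gas phase.

One level remains, with another functional and another basis set. Set against B3LYP-D3(BJ)/def2-SVP, ωB97X-D/6-311+G(d,p)//B3LYP-D3(BJ)/def2-SVP raises the barrier, counted from the reactant at its lowest located minimum, by 6.5 kcal/mol, both in electronic energy in the gas phase.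

Which barriers stand behind these shifts? The computed values come in the same order: keeping the structures of the saddle point and of the minima on both sides as B3LYP-D3(BJ)/def2-SVP gave them, the barrier in electronic energy above the reactant at its lowest located minimum in the gas phase is 23.4 kcal/mol at B3LYP-D3(BJ)/def2-SVP, 24.4 kcal/mol at B3LYP/6-31G(d), 22.2 kcal/mol at B3LYP-D3(BJ)/6-31G(d), 24.8 kcal/mol at B3LYP-D3(BJ)/def2-TZVP and 30.0 kcal/mol at ωB97X-D/6-311+G(d,p).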